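The forecaster could see the two drawn molecules, the product, the list of bonds that change and the level asked for; it could see no energy, no distance and no bond order from the calculation. The reaction as drawn is `C[C:5]#[N+:6][CH2-:8].C[N:4](C)/[CH:1]=[CH:7]/C=O>>C[C:5]1=[N:6][CH2:8][C@@H:7](C=O)[C@@H:1]1[N:4](C)C`. Partner A is `[CH2-:8][N+:6]#[C:5]C`, which bears C5, N6 and C8, and partner B is `C[N:4](C)/[CH:1]=[CH:7]/C=O`, which bears C1, N4 and C7. The drawn structures put a formal negative charge on C8 and a formal positive charge on N6. Partner B has a dimethylamino group on C1 and an aldehyde group on C7. Two new bonds are needed: C5-C1 forms and C8-C7 forms, so a five-membered ring closes.

The forecaster reasoned, probably mistakenly, that C8 would be the strongly nucleophilic end of its molecule; in a nitrile ylide like this one, the more nucleophilic end is usually the nitrile carbon, C5. It mistakenly thought that C7 would be the electrophilic end of the alkene, since the aldehyde group should pull on it (in fact that group makes the far carbon, C1, the electrophilic end). From this the forecaster expected the link to C7 to be the shorter of the two at the transition state. The link to C1 should then be the longer one, since the forecaster judged that contact to be secondary. On the barrier, the forecaster argued that this kind of charged three-atom unit should react readily. It also thought that the amino group would blunt the alkene, so that the climb should not vanish. With both new bonds expected to be long still, the forecaster pictured an early transition state.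

Now to the optimised saddle point, which has the aldehyde carbonyl group s-cis to the reacting double bond and has a single imaginary frequency of 327i cm-1. Along the link to the amino-bearing carbon it shows a C5-C1 distance of 2.17 Å at the transition state. The forecast of 2.60 Å for C5-C1 is 0.43 Å longer than the calculated value. Along the link to the aldehyde-bearing carbon the same structure has a C8-C7 distance of 2.62 Å. For this second contact, the forecast of 2.20 Å for C8-C7 is 0.42 Å shorter than the calculated value.

How far have the bonds come at that point? A word on the measures used: the charges are IAO charges and the bond orders are of Wiberg's kind, in the IAO basis, at B3LYP-D3(BJ)/def2-SVP. By these measures C5-C1 has covered 38% of the way to its product bond order at the transition state, and C8-C7 has covered 20% of the way to its product bond order. Over the pair, the two forming bonds have made 29% of their change in bond order on average. As to where the saddle point lies on the path, the blind forecast that the transition state would be early holds: the saddle point is early. Electron density has also moved between the two molecules: partner A has given up 0.19 e of charge at the transition state.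

What does it cost to get there? The convention comes in here: barriers are counted from the complex of the two partners; unless something else is named they are given in electronic energy, in the gas phase, at ωB97M-V/def2-TZVP//B3LYP-D3(BJ)/def2-SVP. Bending the molecules is one part of the bill, and the electronic distortion energy of partner B at B3LYP-D3(BJ)/def2-SVP in the gas phase, 10.2 kcal/mol, is smaller than that of partner A, 11.9 kcal/mol. Against that stands an electronic interaction energy of -18.6 kcal/mol between the two distorted partners at the transition state at B3LYP-D3(BJ)/def2-SVP in the gas phase. The end of the path is reached with a -57.1 kcal/mol reaction energy in electronic energy between the minima at the two ends of the path at ωB97M-V/def2-TZVP//B3LYP-D3(BJ)/def2-SVP in the gas phase. Two other functionals serve as a check on the climb, one with a barrier of 8.8 kcal/mol in electronic energy above the complex of the two partners at PBE0-D3(BJ)/def2-TZVP//B3LYP-D3(BJ)/def2-SVP in the gas phase. The other comes out with a barrier of 11.5 kcal/mol in electronic energy above the complex of the two partners at ωB97X-D/6-311+G(d,p)//B3LYP-D3(BJ)/def2-SVP in the gas phase. The reference value for the climb is a barrier of 10.9 kcal/mol in electronic energy above the complex of the two partners at ωB97M-V/def2-TZVP//B3LYP-D3(BJ)/def2-SVP in the gas phase. Set against this number, the blind forecast of 10.0 kcal/mol for the barrier in electronic energy above the complex of the two partners at ωB97M-V/def2-TZVP//B3LYP-D3(BJ)/def2-SVP in the gas phase lies 0.9 kcal/mol under the calculated value and counts as a hit.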